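`[CH:3]#[N+:1][NH-:8].c1coc([C:2]#[CH:4])n1`

We start with what stays the same in both reactions. One molecule is `[CH:3]#[N+:1][NH-:8]`, a chain of three atoms: C3 at the carbon end, N1 in the middle with its formal plus charge, and N8 at the other end with its formal minus charge and its hydrogen. The other molecule is a terminal alkyne, with C4 carrying a hydrogen and C2 carrying a ring. The whole event, drawn for the oxazol-2-yl case, is `[CH:3]#[N+:1][NH-:8].c1coc([C:2]#[CH:4])n1>>c1coc(-[c:2]2[nH:8][n:1][cH:3][cH:4]2)n1`. Two bonds form, C3-C4 and N8-C2, and the chain and the alkyne close into a ring of five atoms: C2, N8, N1, C3 and C4.

What we change is the one group on C2: the oxazol-2-yl ring in `c1coc([C:2]#[CH:4])n1`, the 4-pyridyl ring in `c1cc([C:2]#[CH:4])ccn1`. The products are `[cH:3]1[cH:4][c:2](-c2ncco2)[nH:8][n:1]1` and `c1cc(-[c:2]2[cH:4][cH:3][n:1][nH:8]2)ccn1`. Let us mark where the change sits: directly on an atom that takes on a new bond, and next to C4, which takes on the other. What does swapping the ring do to the barrier? What does it do to N8-C2, the new bond at the substituted carbon? And what does it do to C3-C4, one atom along?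

A word on the energies: unless something else is named, an energy here is an electronic energy at ωB97M-V/def2-TZVP on geometries from B3LYP-D3(BJ)/def2-SVP in the gas phase, and a barrier is counted from the separated molecules. Going through the two rings in turn, from the oxazol-2-yl member to the 4-pyridyl member the barrier in electronic energy above the separated molecules at ωB97M-V/def2-TZVP//B3LYP-D3(BJ)/def2-SVP in the gas phase goes up by 1.9 kcal/mol, from 6.0 kcal/mol to 7.9 kcal/mol.

Now we put the two saddle points side by side. The group stands on C2. The bond to ask about next is N8-C2, and we want its length in each member. N8-C2 at the transition state of the 4-pyridyl member, 2.51 Å, is longer than that bond at the transition state of the oxazol-2-yl member, 2.36 Å. Then we move one atom along, to C3-C4, the bond that joins the end carbon of the alkyne to the carbon end of the chain. C3-C4 at the transition state of the oxazol-2-yl member, 2.37 Å, is longer than that bond at the transition state of the 4-pyridyl member, 2.29 Å.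

A word on the bonds: the bond orders are of Wiberg's kind, in the IAO basis, at B3LYP-D3(BJ)/def2-SVP. How far has each bond come, and where on the path do the two saddle points stand? The transition state is early in both members. Within one member we can set the two new bonds against each other: at the transition state of the oxazol-2-yl member, C3-C4 and N8-C2 are about equally far along. Between the members, the two members are about the same in the share of its change in bond order that C3-C4 has made and the share of its change in bond order that N8-C2 has made, all at the transition state.

Where does the step end? Both products carry the new ring, and the reaction energy in electronic energy between the separate, relaxed molecules of the two sides at ωB97M-V/def2-TZVP//B3LYP-D3(BJ)/def2-SVP in the gas phase for the 4-pyridyl member, -111.8 kcal/mol, is higher than that for the oxazol-2-yl member, -117.3 kcal/mol.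

The two transition states have a second pair of barriers beside the first pair. The barrier in electronic energy above the separated molecules at B3LYP-D3(BJ)/def2-SVP in the gas phase for the 4-pyridyl member, 4.6 kcal/mol, is higher than that for the oxazol-2-yl member, 2.9 kcal/mol.

Does the C3-C4 distance at the transition state go along with the barrier in this pair?

In this pair the lower barrier in electronic energy above the separated molecules at ωB97M-V/def2-TZVP//B3LYP-D3(BJ)/def2-SVP in the gas phase goes with the longer C3-C4 distance at the transition state.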